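The bonds to be made and broken in `C[C:2]#[N+:3][CH-:10]/[CH:1]=[C:6](/c1ccc(Br)cc1)[CH3:8]>>C/[CH:2]=[N:3]/[CH:10]=[CH:1]\[C:6](c1ccc(Br)cc1)=[CH2:8]` are H8-C2, which forms, and H8-C8, which breaks. The step drawn here, read from left to right, is a [1,6] shift of hydrogen from a methyl group, cis to the dipole on the far carbon of the vinyl group, to the nitrile carbon of a C-vinyl nitrile ylide, giving a 2-azatriene. The reactant `C[C:2]#[N+:3][CH-:10]/[CH:1]=[C:6](\[CH3:8])c1ccc(Br)cc1` carries its formal charges on adjacent atoms: N3 is positive and C10 is negative. C2 bears a methyl group and is triply bonded to N3, which is singly bonded to C10. C10 carries one hydrogen and is joined by a single bond to C1, and C1, also with one hydrogen, is double-bonded to C6. C6 bears a para-bromophenyl group and the methyl carbon C8, which holds H8 and two further hydrogens. C8 and C2 are the two ends of the six-atom chain C8, C6, C1, C10, N3, C2. In the same step, C8-C6 rises to a double bond, C6-C1 drops to a single bond and C1-C10 rises to a double bond. The product `[CH2:8]=[C:6](/[CH:1]=[CH:10]\[N:3]=[CH:2]\C)c1ccc(Br)cc1` carries no formal charges; C8 is a terminal methylene carbon, and C2 bears the former H8 beside its methyl group and a double bond to N3. One level throughout, B3LYP-D3(BJ)/def2-SVP, gas phase, geometries and harmonic frequencies included; in this class one molecule passes through the saddle point; each barrier is taken from the reactant at its lowest located minimum. At absolute zero the vibrations still hold energy, the zero-point energy; its change up to the saddle point corrects the electronic barrier. This step's correction, -2.2 kcal/mol, is the barrier with zero-point energy, 10.3 kcal/mol, less the electronic barrier, 12.5 kcal/mol. The median of the corrections over 166 counted steps of this class is -2.2 kcal/mol; between -2.5 kcal/mol and -2.0 kcal/mol lie four of five; the step told here lies inside that range. For a further step of the class: its electronic barrier less 2.2 kcal/mol, margin 0.3 kcal/mol: enough in at least four of five counted steps. For this step the median correction gives 10.3 kcal/mol, the computed barrier 10.3 kcal/mol: a gap of 0.0 kcal/mol, inside the margin.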